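`C/[N:2]=[CH:9]\[C:3](N)=[C:7](/C)O`

The bonds change within a ring of four atoms at the saddle point: N2, C9, C3 and C7. In the reactant `C/[N:2]=[CH:9]\[C:3](N)=[C:7](/C)O` these four atoms form an open chain. N2 carries a methyl group and is doubly bonded to C9, C9 is singly bonded to C3, and C3, which bears the amino group, is doubly bonded to C7. C7 holds a methyl group and the hydroxyl group. The two ends of this chain are N2 and C7, and the step joins them.

The bond C7-N2 forms, and with it the chain becomes the cyclic product `C[N:2]1[CH:9]=[C:3](N)[C@@:7]1(C)O`. As drawn, C7-C3 drops to a single bond, C3-C9 rises to a double bond, and C9-N2 drops to a single bond. C7 ends up with four single bonds, to N2, to C3, to its methyl group and to the hydroxyl oxygen, and is a stereocentre in the product. The whole step is written `C/[N:2]=[CH:9]\[C:3](N)=[C:7](/C)O>>C[N:2]1[CH:9]=[C:3](N)[C@@:7]1(C)O`.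

The saddle point and the minima on both sides of it were optimised at B3LYP-D3(BJ)/def2-SVP, and every other level enters as a single point on those structures. Two things are open. How high is the barrier of this ring closure at the level of the geometries? What do the other levels give for the same step? To fix the convention, the level is B3LYP-D3(BJ)/def2-SVP in the gas phase and the energies are given in electronic energy, unless something else is named; a barrier is counted from the minimum at the reactant end of the path.

For the closure of the ring, the barrier in electronic energy above the minimum at the reactant end of the path in the gas phase, always with the saddle point and the minima on both sides as optimised at B3LYP-D3(BJ)/def2-SVP, comes to 49.9 kcal/mol at B3LYP-D3(BJ)/def2-SVP, 50.3 kcal/mol at B3LYP/def2-SVP and 52.7 kcal/mol at M06-2X/def2-TZVP.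

The reaction energies belong to the same structures. At the level of the geometries the calculation finds a reaction energy in electronic energy between the minima at the two ends of the path at B3LYP-D3(BJ)/def2-SVP in the gas phase that comes to 19.8 kcal/mol. The same functional taken by itself yields a reaction energy in electronic energy between the minima at the two ends of the path at B3LYP/def2-SVP//B3LYP-D3(BJ)/def2-SVP in the gas phase that comes to 19.3 kcal/mol. The third level has a reaction energy in electronic energy between the minima at the two ends of the path at M06-2X/def2-TZVP//B3LYP-D3(BJ)/def2-SVP in the gas phase that comes to 17.4 kcal/mol.

There remain the shifts of the barrier, in the same order of levels. As to the second level, set against B3LYP-D3(BJ)/def2-SVP, B3LYP/def2-SVP//B3LYP-D3(BJ)/def2-SVP moves the barrier, counted from the minimum at the reactant end of the path, by 0.4 kcal/mol, which counts as about the same, both in electronic energy in the gas phase. As to the third, set against B3LYP-D3(BJ)/def2-SVP, M06-2X/def2-TZVP//B3LYP-D3(BJ)/def2-SVP raises the barrier, counted from the minimum at the reactant end of the path, by 2.8 kcal/mol, both in electronic energy in the gas phase.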